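The bonds to make in `C/[N+:1]([CH2-:6])=[CH:9]/C.C[CH:2]=[CH2:5]>>C[N:1]1[CH2:6][C@H:2](C)[CH2:5][C@H:9]1C` are C9-C5 and C6-C2. As drawn, C9-N1 drops to a single bond and C5-C2 drops to a single bond. In the product, N1, C6, C2, C5 and C9 make a ring of five atoms. This is the methyl member, with `[CH2:5]=[CH:2]C` as the alkene. The methoxy member takes `[CH2:5]=[CH:2]OC` and the same partner, `[CH2-:6]/[N+:1](C)=[CH:9]\C`. The one change is the group on C2, and C2 is an atom that gains a bond, the new C6-C2.

A sceptic wants two things settled before any talk of effects. Does a group on that carbon touch the barrier at all, and in which direction? Does it disturb the balance between the two new bonds?

For the energies, unless the sentence names something else, read every energy as electronic energy at ωB97M-V/def2-TZVP on geometries from B3LYP-D3(BJ)/def2-SVP in the gas phase and every barrier as measured from the separated molecules. On the barrier itself, from the methyl member to the methoxy member the barrier in electronic energy above the separated molecules at ωB97M-V/def2-TZVP//B3LYP-D3(BJ)/def2-SVP in the gas phase goes up by 2.1 kcal/mol, from 3.4 kcal/mol to 5.5 kcal/mol.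

A barrier is one number; what has to be known next is how each transition state is built. In each member the shape at the transition state is endo, and the reacting atoms form a ring of five atoms. For the scale of what comes next, the charges are IAO charges and the bond orders are of Wiberg's kind, in the IAO basis, at B3LYP-D3(BJ)/def2-SVP. Where on the path does each member stand? The transition state is early in both members.

The group sits on C2. Has C6-C2 then run away from C9-C5? At the transition state of the methyl member, C6-C2 and C9-C5 are about equally far along, and C9-C5 and C6-C2 are about equally far along at the transition state of the methoxy member. Set side by side, the two members are about the same in the share of its change in bond order that C9-C5 has made and the share of its change in bond order that C6-C2 has made, all at the transition state.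

The charges on the four reacting carbons are still to be read. The carbon that carries the group comes up for inspection: the charge on C2 at the transition state of the methyl member, -0.15 e, is more negative than that at the transition state of the methoxy member, 0.02 e. Across the new bond from it, the charge on C6 at the transition state of the methoxy member, -0.34 e, is more negative than that at the transition state of the methyl member, -0.31 e. And at the two ends of the other new bond? The charge on C5 at the transition state of the methyl member, -0.33 e, is more positive than that at the transition state of the methoxy member, -0.37 e, and the charge on C9 at the transition state of the methyl member, -0.12 e, is more negative than that at the transition state of the methoxy member, -0.09 e.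

Where does the step end? The reaction energy in electronic energy between the separate, relaxed molecules of the two sides at ωB97M-V/def2-TZVP//B3LYP-D3(BJ)/def2-SVP in the gas phase for the methoxy member, -68.1 kcal/mol, is higher than that for the methyl member, -71.1 kcal/mol.

What do the barriers look like at the level that supplied the geometries? The barrier in electronic energy above the separated molecules at B3LYP-D3(BJ)/def2-SVP in the gas phase for the methoxy member, 1.9 kcal/mol, is higher than that for the methyl member, 0.2 kcal/mol.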